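`c1(Cl)c(ccc(Cl)c1)CN1[N:8]=[C:4]([C:6](=[O:2])[NH:7][c:5]2[cH:1]c(nc(c2)F)F)[C@H]2[C@@H]1CCCC2`

The part that moves is the C6-N7 link in `c1(Cl)c(ccc(Cl)c1)CN1[N:8]=[C:4]([C:6](=[O:2])[NH:7][c:5]2[cH:1]c(nc(c2)F)F)[C@H]2[C@@H]1CCCC2`. No bond forms or breaks: this is a turn about the carbon-nitrogen bond of an N-aryl amide. C6 carries the carbonyl oxygen O2 and the ring carbon C4, while N7 carries H7 and the pyridine carbon C5. The amide joins a difluoropyridine to a pyrazoline that is fused to a cyclohexane ring and bears a dichlorobenzyl group on its ring nitrogen. C5 and H7 trade places: C5 is on the side of O2 before the turn, H7 after the turn. Both geometries and energies were produced by OrbMol v2 (a neural network potential).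

The forecaster read the form before the turn, with C5 beside O2 and H7 pointing away from the oxygen, as the usual extended arrangement of a secondary amide and the preferred form. The form after the turn looked folded and less favoured, with the aryl ring on the far side from O2 and next to C4 and the heterocycle. It also gave up the weak contact of H7 with the imine nitrogen N8 and that of the hydrogen on C1 with O2, and the aryl ring had to twist out of the amide plane to avoid the bulky heterocycle, which put this form clearly above the other, by more than the gap in simple anilides. For the barrier, the forecaster reasoned that the turn broke the donation of the N7 lone pair into the carbonyl and started from the cost for a plain secondary amide. The electron-poor difluoropyridine competed for that lone pair and the conjugated imine beside the carbonyl helped a little, both bringing the barrier down, while the hydrogen contact pushed it back up somewhat. At the transition state, the forecaster pictured N7 turning pyramidal and C6-N7 stretching as it lost its partial double-bond character.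

The potential approximates ωB97M-V with def2-TZVPD. The task now is to read what the turn costs and how the atoms pass through it. Barriers count from the starting form, in gas-phase electronic energy. The turn faces a barrier of 13.2 kcal/mol. The path was traced from a single initial conformer. The guess of 17.0 kcal/mol for the barrier was 3.8 kcal/mol too high. The saddle point leaves 7.5 kcal/mol for the reverse step. The end lies 5.7 kcal/mol above the start. The guess of 5.5 kcal/mol for the end minus the start turned out 0.2 kcal/mol too low.

Before the turn C6-N7 is 1.37 Å, at the saddle point 1.44 Å, after the turn 1.38 Å. For the axis at the transition state the guess, 1.44 Å, equals what was computed. At the transition state the torsion O2-C6-N7-H7 comes to 111°; it is about 180° before the turn and about 15° after the turn. The dihedral angle O2-C6-N7-C5 is about 0° before the turn, -107° at the transition state and about -150° after the turn. At the transition state C5 and H7 straddle the carbonyl plane and lean away from O2. The sum of the three bond angles at N7 goes from 360° before the turn to about 350° at the saddle and to 358° after the turn. Before the turn the tilt about N7-C5, counted from flat, is about 0°, at the transition state about 15°, after the turn about 25°. At the saddle point the contact H7···N8 stands at 2.9 Å; it is 2.2 Å before the turn and 3.8 Å after the turn. C6-O2 goes from 1.21 Å through 1.20 Å in the transition structure to 1.21 Å. At the transition state C6-C4 stands at 1.46 Å; it is 1.48 Å before the turn and 1.48 Å after the turn. Just one of the two ways over the top was computed.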